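Student: In `CC1=CCC[C@H]1O`, how does the molecule let go of `[H][H]` and close an epoxide in the same step, and what happens to each bond on the way?

Start with a list of the bonds, read off the labelled reaction `C[C:9]1=[CH:2][CH2:7]C[C@H]1[OH:3]>>C[C@@:9]12[C@@H](C[CH:7]=[CH:2]1)[O:3]2.[H][H]`. Two bonds break: C7-H7, at the ring methylene next to the alkene, and O3-H3, the bond of the hydroxyl group to its hydrogen. Two bonds form: H7-H3, which becomes the hydrogen molecule, and C9-O3, which closes the three-membered ether ring onto the carbon that carries the methyl group. The double bond has to move as well. C9-C2 drops to a single bond, and C2-C7 rises to a double bond. The product `C[C@:9]12[CH:2]=[CH:7]C[C@H]1[O:3]2` therefore keeps its five-membered carbon ring, now joined to the epoxide at C9. At the transition state the reacting atoms form a ring of six atoms, namely C7, H7, H3, O3, C9 and C2.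

That leaves three things open. Do the four bonds change together or one after the other? Where on the path does the transition state lie? How high is the barrier?

Two conventions come before any number. On energies, barriers are counted from the minimum at the reactant end of the path; unless something else is named they are given in electronic energy, in the gas phase, at B3LYP-D3(BJ)/def2-SVP. On bonding, bond orders are Wiberg bond orders in the IAO basis.

Now walk along the path from the reactant end. Look at the two hydrogens and at the gap between oxygen and the methyl-bearing carbon: at 2% of the stretch of the path in which the bonds change the electronic energy at B3LYP-D3(BJ)/def2-SVP in the gas phase is 36.8 kcal/mol above the minimum at the reactant end of the path, with H7-H3 at 1.50 Å (bond order 0.05), C9-O3 at 2.24 Å (0.05), C7-H7 at 1.41 Å (0.83), O3-H3 at 0.98 Å (0.82).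

Next, keep your eye on the same four contacts and ask where the top of the hill lies. The calculation places it clearly: the transition state comes at 33% of the stretch of the path in which the bonds change. For the height of that top, the path has a barrier in electronic energy above the minimum at the reactant end of the path at B3LYP-D3(BJ)/def2-SVP in the gas phase that comes to 84.8 kcal/mol. A single-point energy on the same geometry yields a barrier in electronic energy above the minimum at the reactant end of the path at ωB97M-V/def2-TZVP//B3LYP-D3(BJ)/def2-SVP in the gas phase that comes to 93.1 kcal/mol.

What do the atoms look like at the summit? There the hydrogen pair and the epoxide closure can be set side by side, and H7-H3 is further along than C9-O3 at the transition state.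

Beyond the summit the thing to watch is the oxygen and its new partner, with the hydrogen molecule beside them: at 74% of the stretch of the path in which the bonds change the electronic energy at B3LYP-D3(BJ)/def2-SVP in the gas phase is 70.3 kcal/mol above the minimum at the reactant end of the path, with H7-H3 at 0.77 Å (bond order 0.95), C9-O3 at 1.94 Å (0.58), C7-H7 at 2.67 Å (0.00), O3-H3 at 2.04 Å (0.04).

That brings us back to your question about sequence. Taking the departing hydrogen molecule and the ring closure as the pair to compare, along the path H7-H3 changes before C9-O3.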